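Read the drawing before believing anything about it: `[Cl:5][C:6][Cl:7].C[Si](C)(C)[C:4]#[C:8]S(C)(=O)=O>>C[Si](C)(C)[C:4]1=[C:8](S(C)(=O)=O)[C@@:6]1([Cl:5])[Cl:7]`. On the left stand two molecules. In one, the carbon C6 carries two chlorine atoms, Cl5 and Cl7, and nothing else. In the other, C4 and C8 are joined by a triple bond, with a trimethylsilyl group on C4 and a methylsulfonyl group on C8. The two alkyne carbons therefore carry different groups. On the right, C6 is bonded to both C4 and C8 and still holds both chlorine atoms, while the trimethylsilyl and methylsulfonyl groups stay on the carbons that carried them. The product as drawn holds a three-membered ring. Two bonds form, C6-C4 and C6-C8, and C4-C8 is drawn triple on the left and double on the right. The step drawn here, read from left to right, is an addition of a singlet carbene to an alkyne (a cyclopropene forms).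

A drawing of the two ends is silent on what lies between them, and a sceptic wants that stretch in numbers. What has to be known? How high is the barrier? Where on the path does the transition state lie? Does the path hold an intermediate? How much energy separates its two ends?

Before any number is trusted, its terms have to be fixed: what follows is electronic energy at B3LYP-D3(BJ)/def2-SVP in the gas phase wherever nothing else is named, with each barrier counted from the complex of the two partners. For the bonds, the charges are IAO charges and the bond orders are of Wiberg's kind, in the IAO basis.

Start on the climb, at a point where C6 can be measured against both C4 and C8. Each distance comes with its bond order. In the calculation, 26% into the stretch of the path in which the bonds change, the electronic energy at B3LYP-D3(BJ)/def2-SVP in the gas phase stands at 2.6 kcal/mol above the complex of the two partners; C6-C4 is 2.26 Å long (bond order 0.23), C6-C8 is 2.74 Å long (0.16).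

Next question: how high is the top of the climb? It comes out as a barrier of 3.0 kcal/mol in electronic energy above the complex of the two partners at B3LYP-D3(BJ)/def2-SVP in the gas phase. Beside that number stands a barrier of 7.7 kcal/mol in electronic energy above the complex of the two partners at ωB97M-V/def2-TZVP//B3LYP-D3(BJ)/def2-SVP in the gas phase.

Where does that top sit on the stretch? On the computed path, the transition state lies at 36% of the stretch of the path in which the bonds change. Judged by how far the bond changes have come, the transition state is early.

A sceptic also asks whether the path pauses anywhere on its way. The path runs in one stage.

Now the same two distances, at a point on the other side of the transition state. The calculation has one more such point to read, and C6-C4 and C6-C8 are again the bonds to look at, each with its bond order. 99% into the stretch of the path in which the bonds change, the electronic energy at B3LYP-D3(BJ)/def2-SVP in the gas phase stands at 43.6 kcal/mol below the complex of the two partners; C6-C4 is 1.46 Å long (bond order 0.99), C6-C8 is 1.65 Å long (0.89). The point at 99% of that stretch is not the path's end: its energy stands 20.6 kcal/mol above the minimum at the product end of the path. The step carries a -64.2 kcal/mol reaction energy in electronic energy between the minima at the two ends of the path at B3LYP-D3(BJ)/def2-SVP in the gas phase.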